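Reading the groups off `CC/[CH:2]=[CH:6]\[CH:5]=[CH2:3].O=C[CH:4]=[CH2:1]>>CC[C@@H:2]1[CH:6]=[CH:5][CH2:3][C@H:4](C=O)[CH2:1]1`, an ethyl group sits on C2, a formyl group sits on C4, and the other reacting carbons carry hydrogen alone. C2 is one end of an open-chain diene whose four carbons run C2, C6, C5, C3, and C3 is its methylene end. The ethyl group and C5 stand cis across the double bond C6-C2. The other molecule is a small aldehyde with its formyl carbon attached directly to the double bond C4-C1, and C1 is a methylene end. The path taken here is the exo one, and s-cis at the formyl group. The two molecules join end to end: C3-C4 forms between the methylene end of the diene and the carbon with the formyl group, and C2-C1 forms between the carbon with the ethyl group and the methylene end of the aldehyde. In the same step C6-C2 drops to a single bond, C3-C5 drops to a single bond, C4-C1 drops to a single bond, and C5-C6 rises to a double bond. The product has a new ring of six carbons, with the ethyl group on C2 and the formyl group on C4. We have computed 50 reactions of this reaction's class ourselves and counted them into a card (the numbers of one class's reactions, counted together); as drawn, each of them is a Diels-Alder reaction; without exception they pair itaconic anhydride or a monosubstituted alkene with a 1-substituted or 2-substituted open-chain diene, or a 1,1-disubstituted alkene with a 2-substituted one; where a reaction has more than one path, the card counts the one that puts the dienophile's carbonyl group on its double bond exo (away from the diene's inner carbons) and places the carbon that bears it 1,3 to the diene's substituted carbon on the new ring. At ωB97M-V/def2-TZVP//B3LYP-D3(BJ)/def2-SVP in the gas phase, all energies are electronic; a barrier counts from the separated molecules. Half of the card's barriers lie under 16.7 kcal/mol, half over it; the middle eight tenths reach from 15.3 kcal/mol to 22.0 kcal/mol. As an estimate for a member left out, the median of the others has a mean absolute error of 2.0 kcal/mol; for 72% of the members it lies within two kcal/mol. The estimate for this reaction is 16.7 kcal/mol: the median of the members beside it. This reaction's barrier from the calculation itself is 21.6 kcal/mol. Against the card's middle eight tenths this barrier lies inside the span. By 4.9 kcal/mol the estimate is too low: a miss larger than the card's mean error, 2.0 kcal/mol. The two forming bonds go by length on the card: the shorter of each reaction with the shorter ones, the longer with the longer; at the saddle point, the shorter forming bond (C2-C1 here) measures 2.05 Å to 2.13 Å in eight of ten of the card's reactions, 2.10 Å by the card's estimate and 2.09 Å in the calculation; the longer forming bond (C3-C4 here) measures 2.39 Å to 2.50 Å in eight of ten of the card's reactions, 2.45 Å by the card's estimate and 2.49 Å in the calculation.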